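Which groups sit on the reacting atoms? In `[CH2:7]=[CH:9][CH:8]=[O:4]`, O4 is double-bonded to C8, and C8 is joined through C9 to the methylene end C7. In `Clc1ccc([CH:2]=[CH2:6])cc1`, C2 bears the chlorophenyl ring and C6 is the methylene end of the vinyl group. The drawn product is `Clc1ccc([C@H:2]2[O:4][CH:8]=[CH:9][CH2:7][CH2:6]2)cc1`. Two bonds form, C7-C6 and O4-C2, and they close a six-membered ring. C9-C8 rises to a double bond, while C8-O4, C7-C9 and C6-C2 each drop to a single bond. The step drawn here, read from left to right, is a hetero-Diels-Alder reaction of a heterodiene with an alkene.

What might one foresee from these structures alone? The forecaster reasoned that the carbonyl partner should pair with the aryl alkene as an electron-poor partner with an electron-rich one. It thought the alkene an unactivated partner that would need thermal forcing. The forecaster argued that exchanging pi bonds for new sigma bonds should release energy, and that lost conjugation in both partners should temper the release.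

How high is the barrier, then? Energies are given in electronic energy at ωB97M-V/def2-TZVP//B3LYP-D3(BJ)/def2-SVP in the gas phase and a barrier is counted from the separated molecules, unless something else is named. The transition state computed for this step is the exo one; the endo one lies lower in energy. For this saddle point the calculation gives a barrier of 22.1 kcal/mol above the separated molecules, in electronic energy at ωB97M-V/def2-TZVP//B3LYP-D3(BJ)/def2-SVP in the gas phase. As to the climb itself, the blind forecast of 24.0 kcal/mol for the barrier in electronic energy above the separated molecules at ωB97M-V/def2-TZVP//B3LYP-D3(BJ)/def2-SVP in the gas phase proved 1.9 kcal/mol too high, which counts as a hit.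

What becomes of that figure when the kind of energy changes? Zero-point energy comes first, with a barrier of 24.1 kcal/mol above the separated molecules, in electronic energy with zero-point energy at ωB97M-V/def2-TZVP//B3LYP-D3(BJ)/def2-SVP in the gas phase. Enthalpy comes next, with a barrier of 23.2 kcal/mol above the separated molecules, in enthalpy at ωB97M-V/def2-TZVP//B3LYP-D3(BJ)/def2-SVP in the gas phase.

The free energy of activation is the free-energy difference between the saddle point and the separated reactants, at a chosen temperature and standard state. The harmonic treatment yields a barrier of 37.0 kcal/mol above the separated molecules, in free energy (harmonic, 1 atm) at ωB97M-V/def2-TZVP//B3LYP-D3(BJ)/def2-SVP in the gas phase. Treating the low modes apart brings a barrier of 37.7 kcal/mol above the separated molecules, in free energy (low modes after Grimme, 1 atm) at ωB97M-V/def2-TZVP//B3LYP-D3(BJ)/def2-SVP in the gas phase. With the molar standard state, the harmonic treatment yields a barrier of 35.1 kcal/mol above the separated molecules, in free energy (harmonic, 1 M) at ωB97M-V/def2-TZVP//B3LYP-D3(BJ)/def2-SVP in the gas phase. The low-mode treatment on that same standard state brings a barrier of 35.8 kcal/mol above the separated molecules, in free energy (low modes after Grimme, 1 M) at ωB97M-V/def2-TZVP//B3LYP-D3(BJ)/def2-SVP in the gas phase.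

What happens if the geometries stay and only the method changes? With the saddle point and the minima on both sides kept as optimised at B3LYP-D3(BJ)/def2-SVP, the barrier in electronic energy above the separated molecules in the gas phase comes to 13.9 kcal/mol at B3LYP-D3(BJ)/def2-SVP, 13.7 kcal/mol at B3LYP-D3(BJ)/6-31G(d), 20.8 kcal/mol at ωB97X-D/6-311+G(d,p), 22.1 kcal/mol at ωB97X-D/def2-TZVP and 22.1 kcal/mol at ωB97M-V/def2-TZVP.

How does each compare with the geometry's own level? For the first pair, in electronic energy in the gas phase, the change from B3LYP-D3(BJ)/def2-SVP to B3LYP-D3(BJ)/6-31G(d)//B3LYP-D3(BJ)/def2-SVP moves the barrier, counted from the separated molecules, by 0.2 kcal/mol: the two values count as about the same. For the second pair, in electronic energy in the gas phase, the change from B3LYP-D3(BJ)/def2-SVP to ωB97X-D/6-311+G(d,p)//B3LYP-D3(BJ)/def2-SVP raises the barrier, counted from the separated molecules, by 6.9 kcal/mol. For the third pair, in electronic energy in the gas phase, the change from B3LYP-D3(BJ)/def2-SVP to ωB97X-D/def2-TZVP//B3LYP-D3(BJ)/def2-SVP raises the barrier, counted from the separated molecules, by 8.2 kcal/mol.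

Where does the step lead? The path has a reaction energy of -27.9 kcal/mol between the minima at the two ends of the path, in electronic energy at ωB97M-V/def2-TZVP//B3LYP-D3(BJ)/def2-SVP in the gas phase. It also has a reaction energy of -25.2 kcal/mol between the minima at the two ends of the path, in electronic energy at B3LYP-D3(BJ)/def2-SVP in the gas phase. The step has a reaction energy of -30.8 kcal/mol between the separate, relaxed molecules of the two sides, in electronic energy at ωB97M-V/def2-TZVP//B3LYP-D3(BJ)/def2-SVP in the gas phase. The blind forecast of -20.0 kcal/mol for the reaction energy in electronic energy between the separate, relaxed molecules of the two sides at ωB97M-V/def2-TZVP//B3LYP-D3(BJ)/def2-SVP in the gas phase proved 10.8 kcal/mol too high.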